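`CO[C:8]1=[C:2](C2OCCO2)[CH2:9][S:3](=O)(=O)[CH2:1]1>>CO[C:8]([C:2](C1OCCO1)=[CH2:9])=[CH2:1].O=[S:3]=O`

`CO[C:8]1=[C:2](Cl)[CH2:9][S:3](=O)(=O)[CH2:1]1>>CO[C:8]([C:2](Cl)=[CH2:9])=[CH2:1].O=[S:3]=O`

Taken from left to right as drawn, the one reaction is a cheletropic loss of sulfur dioxide from a 3-sulfolene to a diene and so is the other.

The single change between the two structures is the group on C2: the 1,3-dioxolan-2-yl member carries a 1,3-dioxolan-2-yl ring there, and the chloro member carries a chlorine atom. The left-hand side of each reaction holds one molecule, built on a five-membered ring of C1, S3, C9, C2 and C8, in which S3 bears two oxygen atoms and a double bond joins C2 and C8. The right-hand side holds two molecules: an open-chain diene, with C1 and C9 as terminal methylene carbons, and sulfur dioxide, which contains S3 and its two oxygen atoms. In both members, the bonds C9-S3 and C1-S3 break, and no new connection between atoms appears. C9-C2 rises to a double bond, as does C8-C1, while C2-C8 drops to a single bond. The changed group stands directly on C2 on both sides, and C2 is an atom whose bonds change. On the left-hand side, C2 is bonded to C9, which is bonded to S3. On the right-hand side, C2 is an inner carbon of the diene, between C9 and C8.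

Only the kind of energy changes; level and medium stay B3LYP-D3(BJ)/def2-SVP and the gas phase; two reaction energies within 1.0 kcal/mol of each other are too close to call; otherwise the more negative one is named as the lower; the four numbers rest on the structures optimised at B3LYP-D3(BJ)/def2-SVP, on which the harmonic frequencies are computed at the same level; a reaction energy is, for both members, the difference between the separate, relaxed molecules of the two sides, left-hand side subtracted from right-hand side; each free energy is that of ideal gases at 1 atm and 298.15 K; where one molecule becomes two, vibration is traded for the free motion of a further molecule, and the entropy so gained puts the reaction energy in free energy below the electronic one.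

The 1,3-dioxolan-2-yl member's reaction energy in electronic energy amounts to 5.6 kcal/mol, the chloro member's to 2.8 kcal/mol, so that the chloro member lies 2.8 kcal/mol lower.

In free energy, -9.2 kcal/mol is computed as the reaction energy of the 1,3-dioxolan-2-yl member, -13.3 kcal/mol as that of the chloro member; the chloro member's reaction energy is the lower of the two, by 4.1 kcal/mol.

The chloro member's reaction energy less the 1,3-dioxolan-2-yl member's equals the energy of an exchange on paper, in which the chloro member's reaction runs forwards and the 1,3-dioxolan-2-yl member's backwards.

The shifts from electronic energy to free energy are -14.8 kcal/mol (the 1,3-dioxolan-2-yl member) and -16.1 kcal/mol (the chloro member): the difference goes from -2.8 kcal/mol to -4.1 kcal/mol, a change of 1.3 kcal/mol.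

The count for this class covers 365 pairs built from 285 reactions: one reaction energy shifts by 16.4 kcal/mol and a pair's difference by 0.4 kcal/mol (median sizes); in eight pairs out of ten the difference changes by 0.8 kcal/mol at most; of 269 pairs with a lower member in electronic energy, that member is still the lower in free energy in 248, the other one in none, and the call is too close in 21; that count includes this pair.

Looking ahead to the next pair of this class, the difference in free energy can be put equal to the one in electronic energy, a rule that is off by 0.8 kcal/mol or less eight times out of ten; the ranking is kept in 248 of 269 ranked pairs; one reaction energy alone shifts by 16.4 kcal/mol in the median, at least double the 0.4 kcal/mol of a difference; what is measured is the change of the kind of energy, not the error of the harmonic treatment.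

In this pair the difference changes by 1.3 kcal/mol, outside the rule's 0.8 kcal/mol; and the chloro member keeps the lower reaction energy from electronic energy to free energy.

How often such an estimate holds was counted on some computed cases of the class; for further cases it may hold less often.

Oxidised sulfur needs a larger basis than def2-SVP. With the geometries unchanged, a better level, ωB97M-V/def2-TZVP, gives electronic reaction energies of +15.7 kcal/mol for the 1,3-dioxolan-2-yl member and +12.2 kcal/mol for the chloro member.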